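Look at the two bonds that change in `C[N:8](C)[C:9][CH2:4]F>>C[N:8](C)/[CH:9]=[CH:4]\F`: H4-C9 forms and H4-C4 breaks. As drawn, from left to right, this step is a 1,2-shift of hydrogen in a singlet carbene. What is the molecule on the left? It is a neutral carbene, and C9 is its carbene carbon, drawn with no hydrogen on it. What sits at that carbon? A dimethylamino group, attached through N8. And at C4? You find fluorine and two hydrogens there, and H4 is one of those two hydrogens. Which atom receives H4? C9, the carbon bonded to C4, so the hydrogen changes from one carbon of a bonded pair to the other. What do you have on the right? A single neutral molecule again, an alkene and an isomer of the carbene. C4-C9 rises to a double bond. C9 now bears the former H4 beside the dimethylamino group, and C4 bears the fluorine and one hydrogen. In this class one molecule becomes another; both reaction energies are taken between the reactant and the product, each at its lowest located minimum, the reactant side's energy being taken off the product side's; the level is B3LYP-D3(BJ)/def2-SVP in the gas phase, for geometries and harmonic frequencies too. For this step the calculation gives a reaction energy of -28.6 kcal/mol in electronic energy and of -28.1 kcal/mol with zero-point energy: its correction is +0.5 kcal/mol. Zero-point energy is what vibrations hold even at absolute zero; as many molecules leave as entered, and what changes is how stiff the vibrations are. Over 14,077 computed steps of every class in which one molecule becomes another (up to 26 non-hydrogen atoms), the median correction is 0.0 kcal/mol, four in five from -0.9 kcal/mol to +1.8 kcal/mol; so a step of no known class is estimated by its electronic reaction energy unchanged, with 1.8 kcal/mol as the margin. The 117 steps counted for this class have their median correction at +1.6 kcal/mol, and four in five of the corrections lie between +0.8 kcal/mol and +2.0 kcal/mol; this step lies under that range. The class's rule gives a further step's reaction energy with zero-point energy as its electronic reaction energy plus 1.6 kcal/mol, give or take 0.8 kcal/mol, that range's farthest reach from its median; the two margins come from how far the corrections scatter; the error of the level itself is in neither. Worked on this step, the rule by the count of molecules keeps -28.6 kcal/mol; computed: -28.1 kcal/mol; 0.5 kcal/mol apart, inside the count's margin of 1.8 kcal/mol. With the class known, -28.6 kcal/mol plus 1.6 kcal/mol comes to -27.0 kcal/mol, which leaves 1.1 kcal/mol to the computed -28.1 kcal/mol, outside the class's margin of 0.8 kcal/mol; on this step the rule by the count of molecules is the closer of the two.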